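Three bonds carry this step, `C[N:7](C)[N:6](N)[CH2:1][C:4]#N>>N[N:6]=[CH2:1].C[N:7](C)[C:4]#N`: N7-C4 forms, C1-C4 breaks and N6-N7 breaks. C1-N6 rises to a double bond. Let us read the reactant slowly, `C[N:7](C)[N:6](N)[CH2:1][C:4]#N`. N6 is bonded to three neighbours: N7, an amino group and C1. N7 carries two methyl groups. C1 is a methylene carbon, and it carries C4, the carbon of the cyano group.

Now the two products, `N[N:6]=[CH2:1]` and `C[N:7](C)[C:4]#N`. In the one, N6 keeps its amino group and stands doubly bonded to C1. In the other, N7 keeps its two methyl groups and is bonded to C4, and C4 keeps its nitrogen. So the cyano group has to move from C1 over to N7, and one molecule becomes two. C1, N6, N7 and C4 are the reacting atoms, and in the calculation they form a ring of four atoms at the transition state. Walking round that ring we meet C1-N6, N6-N7, N7-C4 and C1-C4, which are exactly the bonds that change. Several things stand open on the board, and we take them one by one as we reach them.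

For the numbers, energies are given in electronic energy at B3LYP-D3(BJ)/def2-SVP in the gas phase, unless something else is named, and a barrier is counted from the minimum at the reactant end of the path. The bond orders are of Wiberg's kind, in the IAO basis.

We walk along the path with three bonds in view: N7-C4, C1-C4 and N6-N7. In the calculation, 2% into the stretch of the path in which the bonds change, the electronic energy at B3LYP-D3(BJ)/def2-SVP in the gas phase stands at 23.6 kcal/mol above the minimum at the reactant end of the path; N7-C4 is 2.16 Å long (bond order 0.11), C1-C4 is 1.48 Å long (1.02), N6-N7 is 1.50 Å long (0.91).

Where does the transition state lie? The transition state comes at 48% of the stretch of the path in which the bonds change. How high does it stand? The climb comes out as a barrier of 50.8 kcal/mol in electronic energy above the minimum at the reactant end of the path at B3LYP-D3(BJ)/def2-SVP in the gas phase. Beside it we write a barrier of 59.4 kcal/mol in electronic energy above the minimum at the reactant end of the path at ωB97M-V/def2-TZVP//B3LYP-D3(BJ)/def2-SVP in the gas phase.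

How do the three bonds stand against one another there? At the transition state, C1-C4 is less advanced than N7-C4, at the transition state, C1-C4 is less advanced than N6-N7, and N7-C4 and N6-N7 are about equally far along at the transition state. And how far have the three of them come by then? The three forming and breaking bonds have made 42% of their change in bond order at the transition state, on average: by that measure (under 40% early, over 60% late) it is central; where it lies on the way, in per cent of the stretch, is another measure.

Do the bonds change together or one after the other? Along the path C1-C4 lags behind N7-C4, and along the path C1-C4 lags behind N6-N7. Along the path the bonds change in one stage.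

Now we go on along the path and read the same three bonds, N7-C4, C1-C4 and N6-N7, once again. In the computed path, 50% into the stretch of the path in which the bonds change, the electronic energy at B3LYP-D3(BJ)/def2-SVP in the gas phase stands at 50.6 kcal/mol above the minimum at the reactant end of the path; N7-C4 is 1.56 Å long (bond order 0.75), C1-C4 is 1.58 Å long (0.84), N6-N7 is 2.07 Å long (0.41).

The point at 50% of that stretch is not the path's end: its energy stands 61.1 kcal/mol above the minimum at the product end of the path. The calculation gives a reaction energy in electronic energy between the minima at the two ends of the path at B3LYP-D3(BJ)/def2-SVP in the gas phase that comes to -10.5 kcal/mol.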